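The bonds that have to be made and broken are read from the labels of the reaction `[CH3:4][CH3:6].CC=[C:7]=[NH:2]>>[CH2:4]=[CH2:6].C/C=[CH:7]\[NH2:2]`. A carbon-hydrogen bond forms, a hydrogen-nitrogen bond forms, two carbon-hydrogen bonds break, a carbon-carbon single bond becomes a double bond and a carbon-nitrogen double bond becomes a single bond: this step and the other members of its class, steps that start from two molecules, taken from a public data set and computed anew, share this pattern of bonds. The sorting looks at the changing bonds and at which of them share an atom, at nothing beyond in the molecules; the members hold up to 9 non-hydrogen atoms. C7-H6 and N2-H4 are the two new bonds, and C6-H6 and C4-H4 are the two that break. The molecule that gives up both hydrogens is ethane, `[CH3:4][CH3:6]`: H6 sits on C6 and H4 on C4, and these two carbons, each carrying three hydrogens as drawn, are joined by the single bond C6-C4. Its partner, `CC=[C:7]=[NH:2]`, is a ketenimine. C7 is the central carbon of two cumulated double bonds and carries no hydrogen; one double bond runs to N2, a terminal nitrogen with one hydrogen, and the other to a carbon bearing one hydrogen and a methyl group. H6 passes to C7 and H4 to N2. At the saddle point the reacting atoms form a ring of six atoms: C7, H6, C6, C4, H4 and N2. C6-C4 rises to a double bond, which gives ethene, `[CH2:4]=[CH2:6]`. N2-C7 drops to a single bond, which gives the enamine `C/C=[CH:7]\[NH2:2]`: C7 now bears the former H6, and N2 is an amino group with two hydrogens, drawn on the same side of the carbon-carbon double bond as the methyl group. Both barriers are electronic energies in the gas phase, counted from the separated molecules, on geometries from B3LYP-D3(BJ)/def2-SVP. From B3LYP/def2-SVP to B3LYP-D3(BJ)/def2-SVP this step's barrier goes from 48.7 kcal/mol to 44.6 kcal/mol: by -4.1 kcal/mol. That move has a median of -5.8 kcal/mol in its class (54 steps computed alike) and runs from -6.6 kcal/mol to -4.8 kcal/mol in eight of ten: this step lies over the upper end of that span. The barrier at B3LYP-D3(BJ)/def2-SVP of a next step computed alike is estimated by its barrier at B3LYP/def2-SVP with the class's median added, give or take 1.0 kcal/mol: it held in eight of ten or more of these steps. Taken as it is, this step's barrier at B3LYP/def2-SVP misses the one at B3LYP-D3(BJ)/def2-SVP by 4.1 kcal/mol; with the median added it reads 42.9 kcal/mol and misses by 1.7 kcal/mol: outside the allowance. This step belongs to the 54 steps counted.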